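`Cl[C:6]1=[CH:3][CH:9]=[CH:4]C1.O=C[C:8](Cl)=[CH2:5]`

C6-C5 and C4-C8 form on one line of attack; C6-C8 and C4-C5 form on the other. On either line, C6-C3 and C9-C4 drop to a single bond, C5-C8 drops to a single bond, and C3-C9 rises to a double bond. I place the atoms now. The diene is `Cl[C:6]1=[CH:3][CH:9]=[CH:4]C1`. C6 bears a chlorine, and C4 is the other end of the diene. The partner is `O=C[C:8](Cl)=[CH2:5]`. C5 is its methylene end, and C8 bears a chlorine and the formyl group.

Joining C6 to C5 gives the meta products. There C5 stands between the two carbons that bear chlorine. Joining C6 to C8 gives the ortho products. There those two carbons, C6 and C8, are bonded to each other. In all of them the ring methylene of the diene ends up as a one-carbon bridge between C4 and C6.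

Each line goes by two names, exo and endo. That makes four paths. The exo meta path is `Cl[C:6]1=[CH:3][CH:9]=[CH:4]C1.O=C[C:8](Cl)=[CH2:5]>>O=C[C@@:8]1(Cl)[C@H:4]2C[C@:6](Cl)([CH:3]=[CH:9]2)[CH2:5]1`. The exo ortho path is `Cl[C:6]1=[CH:3][CH:9]=[CH:4]C1.O=C[C:8](Cl)=[CH2:5]>>O=C[C@:8]1(Cl)[C@:6]2(Cl)C[C@@H:4]([CH:9]=[CH:3]2)[CH2:5]1`. The endo meta path ends at `O=C[C@@]1(Cl)C[C@@]2(Cl)C=C[C@@H]1C2`, and the endo ortho path ends at `O=C[C@]1(Cl)C[C@@H]2C=C[C@@]1(Cl)C2`. At each transition state the reacting atoms form a ring of six atoms, and the formyl carbonyl is s-cis to the reacting C5-C8 double bond.

I want bond orders beside the lengths, and I fix their meaning now: the bond orders are of Wiberg's kind, in the IAO basis, at B3LYP-D3(BJ)/def2-SVP. Now my questions. How far has each new bond come at each transition state? How high is each barrier? Can the four paths be told apart by their barriers at all?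

I start with exo meta. Its optimised structure has lengths of 2.01 Å for C6-C5 and 2.59 Å for C4-C8 at the transition state of the exo meta path. In bond order, C6-C5 has covered 49% of the way to its product bond order, and C4-C8 has covered 21% of the way to its product bond order. Now I need energies. What follows is electronic energy at ωB97M-V/def2-TZVP on geometries from B3LYP-D3(BJ)/def2-SVP in the gas phase wherever nothing else is named, with each barrier counted from the separated molecules. The exo meta path has an 11.5 kcal/mol barrier in electronic energy above the separated molecules at ωB97M-V/def2-TZVP//B3LYP-D3(BJ)/def2-SVP in the gas phase on the exo meta path.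

Exo ortho is next. Its saddle point shows lengths of 2.79 Å for C6-C8 and 1.98 Å for C4-C5 at the transition state of the exo ortho path. By bond order, C6-C8 has covered 14% of the way to its product bond order, and C4-C5 has covered 51% of the way to its product bond order. This path comes to an 11.2 kcal/mol barrier in electronic energy above the separated molecules at ωB97M-V/def2-TZVP//B3LYP-D3(BJ)/def2-SVP in the gas phase on the exo ortho path.

I turn to endo meta. The structure has lengths of 2.03 Å for C6-C5 and 2.56 Å for C4-C8 at the transition state of the endo meta path. By bond order, C6-C5 has covered 49% of the way to its product bond order, and C4-C8 has covered 22% of the way to its product bond order. This path shows a 12.1 kcal/mol barrier in electronic energy above the separated molecules at ωB97M-V/def2-TZVP//B3LYP-D3(BJ)/def2-SVP in the gas phase on the endo meta path.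

Endo ortho remains. Its saddle point has lengths of 2.80 Å for C6-C8 and 1.99 Å for C4-C5 at the transition state of the endo ortho path. By bond order, C6-C8 has covered 13% of the way to its product bond order, and C4-C5 has covered 50% of the way to its product bond order. This path has a 10.8 kcal/mol barrier in electronic energy above the separated molecules at ωB97M-V/def2-TZVP//B3LYP-D3(BJ)/def2-SVP in the gas phase on the endo ortho path.

Now I set the four side by side. The calculation spans a range of 1.3 kcal/mol between the lowest and the highest value of the barrier in electronic energy above the separated molecules at ωB97M-V/def2-TZVP//B3LYP-D3(BJ)/def2-SVP in the gas phase in the series. I take the endo pair. Here, the barrier in electronic energy above the separated molecules at ωB97M-V/def2-TZVP//B3LYP-D3(BJ)/def2-SVP in the gas phase on the endo ortho path, 10.8 kcal/mol, is lower than that on the endo meta path, 12.1 kcal/mol. I take the exo pair. Here, the barrier in electronic energy above the separated molecules at ωB97M-V/def2-TZVP//B3LYP-D3(BJ)/def2-SVP in the gas phase on the exo meta path, 11.5 kcal/mol, and that on the exo ortho path, 11.2 kcal/mol, are about the same. Then the two ortho paths. For these, the barrier in electronic energy above the separated molecules at ωB97M-V/def2-TZVP//B3LYP-D3(BJ)/def2-SVP in the gas phase of the exo ortho path and that of the endo ortho path lie 0.4 kcal/mol apart, which counts as about the same. My verdict comes next: the endo ortho path and the exo ortho path lie too close to name a winner.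

What sets the transition states apart? I ask which new bond has come further on each path. On the meta line, at the transition state of the exo meta path, C4-C8 is less advanced than C6-C5, and C6-C5 is further along than C4-C8 at the transition state of the endo meta path. On the ortho line, at the transition state of the exo ortho path, C6-C8 is less advanced than C4-C5, and at the transition state of the endo ortho path, C6-C8 is less advanced than C4-C5. Where do the transition states stand along the way? In the calculation, the transition state is early in all four paths.

What about the products? I line up the four reaction energies: in rising order of the reaction energy in electronic energy between the separate, relaxed molecules of the two sides at ωB97M-V/def2-TZVP//B3LYP-D3(BJ)/def2-SVP in the gas phase: the exo meta path, -32.6 kcal/mol, and the endo meta path, -32.3 kcal/mol, and the exo ortho path, -31.8 kcal/mol, about the same; the endo ortho path, -30.7 kcal/mol.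

Last, I return to the ortho pair. The endo ortho path also has a 3.0 kcal/mol barrier in electronic energy above the separated molecules at B3LYP-D3(BJ)/def2-SVP in the gas phase on the endo ortho path. The exo ortho path also has a 3.0 kcal/mol barrier in electronic energy above the separated molecules at B3LYP-D3(BJ)/def2-SVP in the gas phase on the exo ortho path.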